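`C[C@H:9]1[CH2:2][C:6](C2CC2)=[N:3]1`

Exam question: for the step below, how high is the barrier, and by how much does that number differ between levels of theory at the same saddle point?

C9 carries a methyl group and one hydrogen, and it is the stereocentre of the reactant. C6 carries a cyclopropyl group. C2 is a methylene carbon joined to both of them, and N3 completes a ring of four atoms, with a double bond to C6 and a single bond to C9. The step as drawn is `C[C@H:9]1[CH2:2][C:6](C2CC2)=[N:3]1>>C/[CH:9]=[N:3]\[C:6](C1CC1)=[CH2:2]`. The step drawn here, read from left to right, is a four-electron ring opening of a 1-azetine.

Setting the two sides against each other gives the changes. C2-C9 breaks. C6-N3 drops to a single bond. C2-C6 rises to a double bond, and N3-C9 rises to a double bond. The methyl group stays on C9 and the cyclopropyl group stays on C6, so both substituents end up on the open chain, with nitrogen in the middle of it.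

The saddle point and the minima on both sides were optimised at B3LYP-D3(BJ)/def2-SVP, and each other level is a single point on those structures. What does going to each other level do to the barrier? How high is the barrier at each level? On which side of zero does the reaction energy lie at each? Barriers are counted from the reactant at its lowest located minimum; unless something else is named they are given in electronic energy, in the gas phase, at B3LYP-D3(BJ)/def2-SVP.

The shifts come first. Going from B3LYP-D3(BJ)/def2-SVP to M06-2X/6-31G(d)//B3LYP-D3(BJ)/def2-SVP, in electronic energy in the gas phase, raises the barrier, counted from the reactant at its lowest located minimum, by 4.6 kcal/mol. For the second single-point level, going from B3LYP-D3(BJ)/def2-SVP to PBE0-D3(BJ)/def2-SVP//B3LYP-D3(BJ)/def2-SVP, in electronic energy in the gas phase, raises the barrier, counted from the reactant at its lowest located minimum, by 3.6 kcal/mol.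

Now the barriers themselves. With the saddle point and the minima on both sides kept as optimised at B3LYP-D3(BJ)/def2-SVP, the barrier in electronic energy above the reactant at its lowest located minimum in the gas phase comes to 37.7 kcal/mol at B3LYP-D3(BJ)/def2-SVP, 42.3 kcal/mol at M06-2X/6-31G(d) and 41.3 kcal/mol at PBE0-D3(BJ)/def2-SVP.

The remaining question concerns the two ends of the step, the ring compound and the open chain. The calculation arrives at a -3.8 kcal/mol reaction energy in electronic energy between the separate, relaxed molecules of the two sides at B3LYP-D3(BJ)/def2-SVP in the gas phase. The first single-point level yields a 0.4 kcal/mol reaction energy in electronic energy between the separate, relaxed molecules of the two sides at M06-2X/6-31G(d)//B3LYP-D3(BJ)/def2-SVP in the gas phase. The second yields a 1.6 kcal/mol reaction energy in electronic energy between the separate, relaxed molecules of the two sides at PBE0-D3(BJ)/def2-SVP//B3LYP-D3(BJ)/def2-SVP in the gas phase.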